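I look at `Fc1ccc([C:6]2=[CH:3][CH:1]=[CH:4][C@@H:7]2[SiH3:2])cc1>>Fc1ccc([C@@:6]2([SiH3:2])[CH:3]=[CH:1][CH:4]=[CH:7]2)cc1` and begin with the bonds. Si2-C6 forms and Si2-C7 breaks. The silicon leaves C7 and lands on C6, its neighbour in the ring. Five carbons make that ring: C6, C3, C1, C4 and C7. On the left, C7 carries the silyl group and one hydrogen, and C6 carries the fluorinated benzene ring. C6 and C3 share a double bond, and so do C1 and C4. On the right, C6 holds both the silyl group and the benzene ring, and C7 keeps its hydrogen. The double bonds have to move as well. C7-C4 rises to a double bond. C3-C1 rises to a double bond. C6-C3 drops to a single bond. C1-C4 drops to a single bond. The step drawn here, read from left to right, is a [1,5]-sigmatropic shift of a silyl group around a cyclopentadiene ring.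

I have one saddle point between these two minima. It was optimised at B3LYP-D3(BJ)/def2-SVP, and so were the minima on both sides. Each of the other levels is a single-point energy on those structures. I keep the structures as they are and ask three things. How high is the barrier at each level? How far does that number differ from level to level? What does the reaction energy come to at each level? For all that comes now, the level is B3LYP-D3(BJ)/def2-SVP in the gas phase and the energies are given in electronic energy, unless something else is named; a barrier is counted from the reactant at its lowest located minimum.

I begin with the barrier. The optimised saddle point carries a barrier of 17.1 kcal/mol in electronic energy above the reactant at its lowest located minimum at B3LYP-D3(BJ)/def2-SVP in the gas phase. I now take the other levels one at a time. My next number for this saddle point is a barrier of 17.9 kcal/mol in electronic energy above the reactant at its lowest located minimum at B3LYP/6-31G(d)//B3LYP-D3(BJ)/def2-SVP in the gas phase. The same structure then shows a barrier of 14.7 kcal/mol in electronic energy above the reactant at its lowest located minimum at M06-2X/6-31G(d)//B3LYP-D3(BJ)/def2-SVP in the gas phase. My last single point on it brings a barrier of 16.4 kcal/mol in electronic energy above the reactant at its lowest located minimum at ωB97X-D/6-311+G(d,p)//B3LYP-D3(BJ)/def2-SVP in the gas phase.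

Now I set the product beside the reactant. This pair of minima carries a 7.7 kcal/mol reaction energy in electronic energy between the separate, relaxed molecules of the two sides at B3LYP-D3(BJ)/def2-SVP in the gas phase. In the same order, I write down an 8.5 kcal/mol reaction energy in electronic energy between the separate, relaxed molecules of the two sides at B3LYP/6-31G(d)//B3LYP-D3(BJ)/def2-SVP in the gas phase. Next I write down a 6.5 kcal/mol reaction energy in electronic energy between the separate, relaxed molecules of the two sides at M06-2X/6-31G(d)//B3LYP-D3(BJ)/def2-SVP in the gas phase. The pair ends with a 6.3 kcal/mol reaction energy in electronic energy between the separate, relaxed molecules of the two sides at ωB97X-D/6-311+G(d,p)//B3LYP-D3(BJ)/def2-SVP in the gas phase.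

I go back to the saddle point and take the shifts one by one, keeping my order. For the first of the three, in electronic energy in the gas phase, the change from B3LYP-D3(BJ)/def2-SVP to B3LYP/6-31G(d)//B3LYP-D3(BJ)/def2-SVP moves the barrier, counted from the reactant at its lowest located minimum, by 0.8 kcal/mol, which counts as about the same. For the second, in electronic energy in the gas phase, the change from B3LYP-D3(BJ)/def2-SVP to M06-2X/6-31G(d)//B3LYP-D3(BJ)/def2-SVP lowers the barrier, counted from the reactant at its lowest located minimum, by 2.4 kcal/mol. For the third, in electronic energy in the gas phase, the change from B3LYP-D3(BJ)/def2-SVP to ωB97X-D/6-311+G(d,p)//B3LYP-D3(BJ)/def2-SVP moves the barrier, counted from the reactant at its lowest located minimum, by 0.7 kcal/mol, which counts as about the same.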